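The bonds to make and break come straight off the drawing: `COC(=O)[C:6]1=[C:9](C(OC)OC)[CH2:3][S:1](=O)(=O)[CH2:5]1>>COC(=O)[C:6]([C:9](C(OC)OC)=[CH2:3])=[CH2:5].O=[S:1]=O`. C3-S1 and C5-S1 break, and the sulfur leaves with its two oxygens. C3-C9 rises to a double bond, C6-C5 rises to a double bond, and C9-C6 drops to a single bond. The ring as drawn has five members. The ester group stands on C6, and C9 carries a carbon with two methoxy groups. As drawn, from left to right, this step is a cheletropic loss of sulfur dioxide from a 3-sulfolene to a diene.

A chemist planning around this step asks for one number, the barrier. How high is it? Which kind of energy is meant when somebody quotes it? From which point on the path does the count start?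

Energies are given in electronic energy at ωB97M-V/def2-TZVP//B3LYP-D3(BJ)/def2-SVP in the gas phase, unless something else is named, and a barrier is counted from the reactant at its lowest located minimum. On that footing, the calculation gives the saddle point a 36.8 kcal/mol barrier in electronic energy above the reactant at its lowest located minimum at ωB97M-V/def2-TZVP//B3LYP-D3(BJ)/def2-SVP in the gas phase. Now the other terms can go on, one at a time.

The saddle point then carries a 34.8 kcal/mol barrier in electronic energy with zero-point energy above the reactant at its lowest located minimum at ωB97M-V/def2-TZVP//B3LYP-D3(BJ)/def2-SVP in the gas phase. Seen as a correction, going from electronic energy to electronic energy with zero-point energy at B3LYP-D3(BJ)/def2-SVP in the gas phase lowers the barrier, counted from the reactant at its lowest located minimum, by 2.0 kcal/mol.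

The enthalpy of activation is the difference in heat content between the saddle point and the reactant at constant pressure. For this ring the computed value is a 35.0 kcal/mol barrier in enthalpy above the reactant at its lowest located minimum at ωB97M-V/def2-TZVP//B3LYP-D3(BJ)/def2-SVP in the gas phase. Seen as a correction, going from electronic energy to enthalpy at B3LYP-D3(BJ)/def2-SVP in the gas phase lowers the barrier, counted from the reactant at its lowest located minimum, by 1.8 kcal/mol.

Free energy in the harmonic treatment follows, and the calculation arrives at a 34.5 kcal/mol barrier in free energy (harmonic, 1 atm) above the reactant at its lowest located minimum at ωB97M-V/def2-TZVP//B3LYP-D3(BJ)/def2-SVP in the gas phase. As a correction, going from electronic energy to free energy (harmonic, 1 atm) at B3LYP-D3(BJ)/def2-SVP in the gas phase lowers the barrier, counted from the reactant at its lowest located minimum, by 2.3 kcal/mol. Treating the low modes after Grimme changes the recipe and gives a 34.6 kcal/mol barrier in free energy (low modes after Grimme, 1 atm) above the reactant at its lowest located minimum at ωB97M-V/def2-TZVP//B3LYP-D3(BJ)/def2-SVP in the gas phase.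

The standard state is the final thing to vary. The harmonic free energy on the other standard state stands at a 34.5 kcal/mol barrier in free energy (harmonic, 1 M) above the reactant at its lowest located minimum at ωB97M-V/def2-TZVP//B3LYP-D3(BJ)/def2-SVP in the gas phase. With the low modes after Grimme on that same standard state, the figure is a 34.6 kcal/mol barrier in free energy (low modes after Grimme, 1 M) above the reactant at its lowest located minimum at ωB97M-V/def2-TZVP//B3LYP-D3(BJ)/def2-SVP in the gas phase.

Where does the count begin? Every figure so far starts from the reactant at its lowest located minimum. The path also has a minimum of its own at its reactant end, and anyone quoting the barrier has to say which one is meant. Counted from that end of the path, the saddle point has a 33.3 kcal/mol barrier in electronic energy above the minimum at the reactant end of the path at ωB97M-V/def2-TZVP//B3LYP-D3(BJ)/def2-SVP in the gas phase.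

Where does the step lead? The step ends with a 6.9 kcal/mol reaction energy in electronic energy between the minima at the two ends of the path at ωB97M-V/def2-TZVP//B3LYP-D3(BJ)/def2-SVP in the gas phase. The same path shows a -6.3 kcal/mol reaction energy in electronic energy between the minima at the two ends of the path at B3LYP-D3(BJ)/def2-SVP in the gas phase.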